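In the reactant `C[C@:1]1(C2CCC2)[CH2:5][O:7][C:9]1=O` the carbon C1 carries a methyl group and a cyclobutyl group, and its two remaining bonds run into a four-membered ring. The other members of that ring are the methylene carbon C5, the oxygen O7 and the carbonyl carbon C9, linked in the order C1, C5, O7, C9 and back to C1. C5 carries two hydrogens, O7 carries nothing beyond its two ring neighbours, and C9 carries an exocyclic carbonyl oxygen. Both carbon substituents of the ring therefore sit on C1, which stands next to C5 on one side and next to C9 on the other. C1 has four different substituents and is drawn with a defined configuration. The reaction as drawn is `C[C@:1]1(C2CCC2)[CH2:5][O:7][C:9]1=O>>C[C:1](C1CCC1)=[C:9]=O.[CH2:5]=[O:7]`. As drawn, from left to right, this step is a [2+2] cycloreversion of a beta-lactone to a ketene and a carbonyl compound.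

Two bonds of the ring break in this step, C1-C5 and O7-C9, and they lie on opposite sides of the ring. Each of the other two ring bonds stays between its atoms. C1-C9 rises to a double bond, and C5-O7 rises to a double bond. The ring thus comes apart into two molecules, and one reactant gives two products. The fragment that holds C1 and C9 is the ketene `C[C:1](=[C:9]=O)C1CCC1`. In it, C1 keeps its methyl and cyclobutyl groups, and C9 keeps its oxygen, so that C9 has double bonds on both sides. The fragment that holds C5 and O7 is the carbonyl compound `[CH2:5]=[O:7]`, in which C5 keeps its two hydrogens. Counting neighbours atom by atom gives the same account: C1 goes from four to three, C9 from three to two, C5 from four to three, and O7 from two to one. The ketene carries three different neighbours on C1 and a double bond to C9, so the stereocentre drawn at C1 is gone in the product. The methyl group and the cyclobutyl ring pass through the step with their own bonds as drawn, and every atom on both sides is drawn without a formal charge.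

At B3LYP-D3(BJ)/def2-SVP in the gas phase: electronic energies, counted from the minimum at the reactant end of the path; a bond's progress is the share made of its change in Wiberg bond order between the path's two ends. The step has a barrier of 60.9 kcal/mol and a reaction energy of +33.8 kcal/mol. At the saddle point C1-C5 measures 2.17 Å (bond order 0.36) and O7-C9 measures 1.98 Å (bond order 0.30). The 143 steps of its class, computed alike, have a median of 62% for how far the two breaking bonds have come at the saddle point, and eight of ten lie between 55% and 68%; here it is 69% on the mean: this step lies at the upper edge of that span. Cut in two at their median reaction energy, +25.4 kcal/mol, these steps part so: the less uphill half has its saddle points at a median of 57%, the other half at 65%: in this class the bonds have come less far at the saddle points of the less uphill steps; this step is of the more uphill half. Beside two other classes computed alike, from the most downhill on, each with its median reaction energy and the median of how far the bonds have come at its saddle points: a 1,3-dipolar cycloaddition of a nitrile sulfide to an alkyne, 205 steps: -75.4 kcal/mol, 18%; a 1,3-dipolar cycloaddition of a nitrone to an alkene, 415 steps: -20.9 kcal/mol, 39%; this step's class, 143 steps: +25.4 kcal/mol, 62%.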